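`C[C:2]1(C)[O:5][CH:1]=[C:6]1F>>C[C:2](C)=[C:6](F)[CH:1]=[O:5]`

`CC(=O)O[C:6]1=[CH:1][O:5][C:2]1(C)C>>CC(=O)O[C:6]([CH:1]=[O:5])=[C:2](C)C`

Each of the two reactions drawn here, read from left to right, is a four-electron ring opening of a 2H-oxete.

One thing separates the two starting molecules: the group on C6, a fluorine atom in the fluoro member and an acetoxy group, attached through its ester oxygen, in the acetoxy member. The rest of the drawing is shared. Each molecule is a four-membered ring made of O5, C1, C6 and C2, with a double bond between C1 and C6. C1 carries a hydrogen, and C2 carries two methyl groups. In both reactions O5-C2 breaks and the ring opens, and no bond forms between atoms that were unbonded at the start. O5-C1 rises to a double bond. C6-C2 rises to a double bond. C1-C6 drops to a single bond. The changed group sits on C6, a ring carbon that is neither end of the breaking bond and is directly bonded to C2, which is one end of it. The group stays on C6 throughout. Each product is an open-chain aldehyde: C1 and O5 make up the aldehyde group, and the carbon next to it, C6, keeps its fluorine or acetoxy group and is double-bonded to C2, which still holds both methyl groups.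

Electronic energy and the level B3LYP-D3(BJ)/def2-SVP apply to every barrier here; for either member a barrier is the height above the reactant at its lowest located minimum; no lower barrier is named where the two lie within 1.0 kcal/mol; one set of geometries, from the gas phase, serves both media.

The fluoro member comes to a barrier of 25.7 kcal/mol in the gas phase, the acetoxy member to one of 23.7 kcal/mol: the acetoxy member has the lower barrier, by 2.0 kcal/mol.

In a conductor-like polarizable continuum model of acetonitrile, the fluoro member has a barrier of 23.7 kcal/mol and the acetoxy member one of 21.7 kcal/mol: the two lie 2.0 kcal/mol apart, and the acetoxy member has the lower barrier.

Between the gas phase and the conductor-like model of acetonitrile the two barriers move by -2.0 kcal/mol (the fluoro member) and -2.0 kcal/mol (the acetoxy member): taken as the acetoxy member's barrier less the fluoro member's, the gap is -2.0 kcal/mol before the change and after, the same to the tenth.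

Over 368 counted pairs, made of 264 reactions of this class, by size, the median move is 1.8 kcal/mol for a barrier and 0.4 kcal/mol for a gap, and eight gaps of ten move by 0.9 kcal/mol or less; counted over the 296 pairs whose gap is called in the gas phase: the same order in the conductor-like model of acetonitrile in 287, the other order in none, too close to call in 9; this pair is one of those counted.

Where a further pair of the class comes in, the gap in the gas phase carries over to the conductor-like model of acetonitrile as it is, within 0.9 kcal/mol in eight cases of ten; a single barrier is another matter: its median move, 1.8 kcal/mol, is at least twice the gap's, 0.4 kcal/mol; these numbers are on the change of medium alone, not on how true the continuum model is.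

This pair's gap moves by 0.0 kcal/mol, within the allowance of 0.9 kcal/mol; the pair's order holds: the acetoxy member has the lower barrier in the gas phase and in the conductor-like model of acetonitrile.

How often such an estimate holds was counted on some computed cases of the class; for further cases it may hold less often.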